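The reaction as drawn is `S1[C@H:1](Nn2c(nnc12)-c1c(C)occ1)c1ccc[nH]1.c1cccc2c1C(=O)[N:7](C2=O)[O:8]>>n1nc(n2N[C:1](Sc12)c1ccc[nH]1)-c1c(C)occ1.C1(=O)[N:7]([OH:8])C(c2c1cccc2)=O`. On the left, C1 carries H1 and is bonded to a sulfur atom, a ring nitrogen and a pyrrole ring, while O8 of the phthalimide oxyl is bonded to N7 and bears no hydrogen. On the right, the former H1 sits on O8 and C1 has lost it: H1-O8 forms and C1-H1 breaks. The drawing shows a hydrogen atom transfer to the phthalimide N-oxyl radical.

The forecaster saw the drawings, the changing bonds, the method and what was asked, and no number. The forecaster reasoned that C1 should be an unusually activated site. The sulfur and nitrogen lone pairs should donate into the singly occupied orbital, and the pyrrole ring should spread the spin over its pi system. The forecaster concluded that C1-H1 should be very weak, while the oxygen-hydrogen bond of the hydroxy imide should be fairly strong. The oxyl should be electrophilic and the substrate should act as a donor. The forecaster expected polar charge transfer at the saddle point to lower the barrier further. The forecaster thought that the loss of zero-point energy in the stretch of the moving hydrogen should lower the free energy barrier, and that the tightening of the two partners should raise it only slightly. The step should release energy, so the transition state should be early. The forecaster expected H1 to stay nearer C1 than O8, with C1-H1 stretched only modestly and H1-O8 long.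

Gas-phase free energy (low modes treated after Grimme, 1 atm and 298 K) is meant, counted from the complex of both partners. OrbMol v2 (a neural network potential) supplied the energies and structures. The potential imitates ωB97M-V/def2-TZVPD. A small network trained on similar steps at the potential's target DFT level corrected each electronic energy.

The calculation arrives at a barrier of 13.9 kcal/mol; the blind guess of 6.0 kcal/mol for the barrier ended up 7.9 kcal/mol too low. This step has a reaction energy of -4.1 kcal/mol between the minima at either end, with the products still together as one complex. The start is one located arrangement of the partners, in one conformer, which need not be the lowest.

The geometries come next. Both sides draw N7 and O8 with a single bond, and the optimised structures give N7-O8 of length 1.25 Å in the path's first minimum, N7-O8 at 1.32 Å in the transition structure and N7-O8 at 1.36 Å in the path's last minimum. The breaking bond appears with a C1-H1 length of 1.09 Å at the start of the path. Against that stands C1-H1 at 1.25 Å in the transition state. The guess of 1.25 Å for C1-H1 turned out right to the printed digit. The new oxygen-hydrogen bond shows H1-O8 measuring 0.98 Å at the product end of the path. Next comes H1-O8 at 1.33 Å in the transition state, and the forecast of 1.33 Å for H1-O8 turned out right to the printed digit. A hydrogen bond that is not drawn joins a hydrogen on nitrogen that stays on its atom to a carbonyl oxygen (two bonds from N7) at the transition state and at the end. A hydrogen bond that is not drawn joins the former H1 to a sulfur at the end. Thermal terms stem from the potential without the correction.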